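How high is the barrier of this step, and what should I allow for on the next one of its kind?

Look at what sits on the reacting atoms in `Br[C:3]#[N+:6][O-:8].[CH2:1]=[O:2]>>Br[C:3]1=[N:6][O:8][CH2:1][O:2]1`.

As drawn, from left to right, this step is a 1,3-dipolar cycloaddition of a nitrile oxide to a carbonyl group.

The nitrile oxide is `Br[C:3]#[N+:6][O-:8]`. Its carbon C3 bears a bromine atom, and that is the one substituent in the whole molecule. C3 is joined by a triple bond to N6, which carries a formal plus charge. N6 is joined in turn to O8, which carries a formal minus charge and stands at the end of the chain. The carbonyl partner is formaldehyde, `[CH2:1]=[O:2]`. Its carbon C1 is a methylene end with two hydrogens, and it is double-bonded to O2, which bears nothing further.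

Two bonds must form, and each joins one end of the chain to one atom of the carbonyl group. C3-O2 forms between the bromine-bearing carbon and the carbonyl oxygen. O8-C1 forms between the terminal oxygen and the methylene carbon. The carbon end of the nitrile oxide thus takes the oxygen of formaldehyde, and its oxygen end takes the carbon. C3-N6 drops to a double bond, and O2-C1 drops to a single bond. At the saddle point the reacting atoms form a ring of five atoms.

The product, `Br[C:3]1=[N:6][O:8][CH2:1][O:2]1`, has a new ring of five atoms and no formal charges. C3 now bears the bromine, a double bond to N6 and a single bond to O2, while C1 bears its two hydrogens between O2 and O8.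

Gas phase, electronic energies, barriers from the separated molecules; the geometries come from B3LYP-D3(BJ)/def2-SVP.

The barrier of this step: 8.0 kcal/mol at B3LYP-D3(BJ)/def2-SVP; 9.4 kcal/mol at ωB97M-V/def2-TZVP; the move, +1.4 kcal/mol.

Of its class 42 steps are computed alike: for them that move has a median of +2.0 kcal/mol, and eight of ten lie between +1.5 kcal/mol and +2.7 kcal/mol: this step lies under the lower end of that span.

What to allow for on a next step of this class computed alike: 0.7 kcal/mol around the barrier at B3LYP-D3(BJ)/def2-SVP with the class's median added, as in eight of ten or more of these steps.

For this step the sum is 10.0 kcal/mol and the barrier at ωB97M-V/def2-TZVP 9.4 kcal/mol: 0.6 kcal/mol apart, within the allowance; the allowance is the longer of the span's two sides, so a step beyond the span's nearer end can still lie within the allowance; without the median added the miss is 1.4 kcal/mol; this step is one of the 42 steps counted.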